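Start with the reactant, `O=[C:5]1[O:1][CH2:6][CH:3]=[CH:8][C@H:2]1c1ccccn1`, and ask which groups sit on the atoms that matter. It is a six-membered ring holding one oxygen and five carbons, and one of those carbons carries a carbonyl oxygen outside the ring, so the ring contains an ester group. Now put labels on it. C5 is the carbonyl carbon and O1 is the ring oxygen of the ester. What stands next to C5 on its other side? That is C2, a stereocentre that bears one hydrogen and a pyridine ring, attached through the pyridine carbon next to the nitrogen. And next to O1? That is C6, a methylene group. Between C6 and C2 lie C3 and C8, each with one hydrogen, and C8-C3 is drawn as a double bond.

Here is the labelled reaction: `O=[C:5]1[O:1][CH2:6][CH:3]=[CH:8][C@H:2]1c1ccccn1>>O=[C:5]=[O:1].c1ccc(/[CH:2]=[CH:8]\[CH:3]=[CH2:6])nc1`. Which bonds must go? Two bonds break. C2-C5 breaks, which parts the carbonyl carbon from the carbon bearing the pyridine ring. C6-O1 breaks, which parts the ring oxygen from the methylene group. So the ester group leaves the ring as one piece, and the six-membered ring is gone. What becomes of the atoms that leave? C5 keeps both of its oxygens, and O1-C5 rises to a double bond. That small product is carbon dioxide, `O=C=O`.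

What becomes of the four remaining carbons? They stay joined as an open chain. C2-C8 rises to a double bond, C3-C6 rises to a double bond, and C8-C3 drops to a single bond. The second product is the diene `[CH2:6]=[CH:3]/[CH:8]=[CH:2]\c1ccccn1`, with the pyridine ring at one end and a methylene end at the other. The bond from C2 to the pyridine ring stays as it was drawn, and C2 is no longer a stereocentre.

How high is the barrier to this step?

No structure was relaxed in a solvent: each number there rests on single points at the gas-phase geometries and is set against the gas phase; energies are electronic, at B3LYP-D3(BJ)/def2-SVP, the barrier counted from the minimum at the reactant end of the path; 0.5 kcal/mol or less counts as about the same. The calculation finds a barrier of 40.4 kcal/mol in the gas phase. With the conductor-like model, acetonitrile raises the barrier by 0.1 kcal/mol; toluene raises it by 0.1 kcal/mol: both count as about the same as in the gas phase. With SMD, acetonitrile raises the barrier by 0.7 kcal/mol; toluene raises it by 0.5 kcal/mol: the second counts as about the same as in the gas phase. For acetonitrile SMD leaves the barrier 0.6 kcal/mol above the conductor-like model's, the larger of the two gaps between the models. By charge is meant the IAO charge. The labelled atoms are the six ring atoms of the reactant as drawn, C2, C8, C3, C6, O1 and C5: at them C2-C5 and C6-O1 break, C2-C8, C3-C6 and O1-C5 rise to double bonds, and C8-C3 drops to a single bond. The labelled atoms bear about as much charge, whatever its sign, at the transition state as at the reactant end of the path. Take 100 steps computed alike whose labelled atoms bear about as much charge, signs aside, at the transition state: acetonitrile in the conductor-like model lowers the barrier in 55 of them, leaves it about the same in 33 and raises it in 12; this step is among the 33 with about the same barrier; in SMD acetonitrile raises this step's barrier. This step's gas-phase barrier is better taken from ωB97M-V/def2-TZVP, which on the same geometries gives 47.7 kcal/mol.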